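Question: in the step `C=C/[CH:2]=[N+:3](/C)[O-:5].N#CC[N:8]=[CH2:6]>>C=C[C@@H:2]1[N:3](C)[O:5][N:8](CC#N)[CH2:6]1`, which bonds change, between which labelled atoms, and what does the calculation give for its barrier?

The nitrone `C=C/[CH:2]=[N+:3](/C)[O-:5]` carries a vinyl group and one hydrogen on C2 and a methyl group on N3, with a formal positive charge on N3 and a formal negative charge on O5. The imine `N#CC[N:8]=[CH2:6]` has a methylene end at C6 and a cyanomethyl group on N8. The step drawn here, read from left to right, is a 1,3-dipolar cycloaddition of a nitrone to an imine. This way round is one of two ways in which these two partners could add; calculation alone does not settle which way such partners take in an experiment.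

Two bonds form: C2-C6 joins the nitrone carbon to the methylene end of the imine, and O5-N8 joins the nitrone oxygen to the imine nitrogen. The double bond C2-N3 drops to a single bond, and the double bond C6-N8 drops to a single bond. The formal charges on N3 and O5 are gone in the product `C=C[C@@H:2]1[N:3](C)[O:5][N:8](CC#N)[CH2:6]1`, a five-membered ring in which O5 stands between N3 and N8, and C6 between N8 and C2. As drawn, C2 is a stereocentre in the product, and N8 carries three single bonds, to O5, C6 and the cyanomethyl carbon.

A barrier is counted from the separated molecules; the level is B3LYP-D3(BJ)/def2-SVP throughout, and the kind of energy is electronic; a solvent model enters by single points alone, on the geometries optimised in the gas phase. This step's barrier is 17.5 kcal/mol in the gas phase and 19.5 kcal/mol in a conductor-like polarizable continuum model of toluene, a shift of +2.0 kcal/mol with the change of medium. With 63 steps of this class counted, the barrier shifts by a median of +1.9 kcal/mol, in eight of ten steps by +1.2 kcal/mol to +2.5 kcal/mol; this step is not one of the counted; it lies within that span; most steps with a note of their own were left out of such counts, and so was this one. For a further step that belongs to this class, to get the barrier in the conductor-like model of toluene, add 1.9 kcal/mol to the one in the gas phase, plus or minus 0.7 kcal/mol (so far does the span reach from its median); the margin speaks of the shift alone and leaves open whether the continuum model is right. On the present step 17.5 kcal/mol plus 1.9 kcal/mol comes out at 19.4 kcal/mol; the barrier computed in the conductor-like model of toluene is 19.5 kcal/mol; the gap, 0.1 kcal/mol, lies inside the margin; the barrier in the gas phase, left as it is, lies 2.0 kcal/mol from the value computed in the conductor-like model of toluene.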